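`[NH:4]([c:8]1oc(c[n:5]1)Cc1ccccc1)[C:1]([c:3]1[n:6][nH]c2c1cccc2)=[O:7]`

Start with the rings. A benzene ring hangs on a methylene bridge, and that bridge runs to an oxazole, whose ring carbon C8 sits between N5 and the ring oxygen. From C8 a nitrogen, N4, carrying H4, leads to the carbonyl carbon C1, which bears O7. C1 is joined at C3 to an indazole, a benzene ring fused to a ring holding N6 beside C3 and a further nitrogen bearing hydrogen. Here it is: `[NH:4]([c:8]1oc(c[n:5]1)Cc1ccccc1)[C:1]([c:3]1[n:6][nH]c2c1cccc2)=[O:7]` The moving part is C1-N4, the link between the carbonyl carbon and its nitrogen. The motion is a rotation around the carbon-nitrogen bond of an N-aryl amide. In the form it leaves H4 stands on the side of O7, and in the form it reaches C8 does. Keep an eye on N5 and N6, each sitting beside the ring atom that carries the amide. The origin of structures and energies is OrbMol v2, which is a neural network potential.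

With only the drawing in hand, the forecaster took the start as the unusual amide arrangement, with the oxazole pushed toward the indazole, and the end as the ordinary one. The end seemed clearly lower to the forecaster: the ordinary arrangement is intrinsically preferred, the crowding between the two ring systems is relieved, and H4 can make a weak contact with the lone pair on N6. Against that went the cost of O7 facing the lone pairs of the oxazole, plus a little help for the start from a ring hydrogen touching N5. The barrier, the forecaster reasoned, came from breaking the conjugation between nitrogen and carbonyl. The electron-poor oxazole competed for the N4 lone pair, which weakened the axis beforehand, and its conjugation with nitrogen survived at the saddle and stabilised it. The indazole, conjugated with the carbonyl, lowered the demand on nitrogen as well. At the saddle the forecaster pictured C1-N4 losing its partial double bond and stretching, yet stopping slightly short of a full single bond, with nitrogen held flattened by the ring.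

Now for the calculation, point by point. The potential was fitted to ωB97M-V/def2-TZVPD. What happens along the axis itself? C1-N4 is 1.45 Å at the saddle point, against 1.38 Å in the form it leaves and 1.37 Å in the form it reaches. For the axis at the transition state the guess stood at 1.43 Å, 0.02 Å too short. And the carbonyl beside it? C1-O7 is 1.20 Å at the saddle point, against 1.21 Å in the form it leaves and 1.21 Å in the form it reaches. How does N4 respond? The total of the bond angles around N4 is 358° in the form it leaves, about 340° at the saddle and 360° in the form it reaches. How do the groups swing? The dihedral angle O7-C1-N4-H4 is about 10° in the form it leaves, 69° at the saddle point and about 180° in the form it reaches. The torsion O7-C1-N4-C8 reads -61° at the saddle point, against about -155° in the form it leaves and about 5° in the form it reaches. At the transition state both groups on N4 lean toward O7, one on each face of the carbonyl plane. What else moves along with the axis? A turn about N4-C8 comes with the motion. The tilt about N4-C8, counted from flat, goes from about 5° in the form it leaves to about 35° in the transition state and to about 0° in the form it reaches. The group joined through C1-C3 turns as well. And does H4 ever reach N6? The distance H4···N6 is 3.9 Å in the form it leaves, 3.4 Å in the transition state and 2.3 Å in the form it reaches. Just one of the two ways over the top was calculated.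

On to the energy ledger. Gas-phase electronic energy is meant, counted from the starting form, if nothing else is said. The computation returns a barrier of 11.3 kcal/mol in electronic energy. One initial conformer stands behind the barrier. The guess for the barrier in electronic energy, 11.5 kcal/mol, ended up 0.2 kcal/mol too high. The thermal step yields 10.3 kcal/mol as the free energy of activation at 298 K (low modes after Grimme). The profile also holds a return barrier of 15.3 kcal/mol in electronic energy. The end lies 4.0 kcal/mol below the start in electronic energy. In free energy at 298 K, the end minus the start is -4.7 kcal/mol. The guess for end minus start in electronic energy, -5.0 kcal/mol, turned out 1.0 kcal/mol too low.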